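On seeing `N[C:2]1=[N:8][O:6][C:7](=O)C1` and `N[C@@:2]12C[C:7](=O)[N:8]1[O:6]2` side by side, the forecaster thought of a ring being folded into a bicycle. As drawn, the reactant is a five-membered ring in which O6 links N8 to the carbonyl carbon C7, and C2 carries the amino group and a double bond to N8. In the product O6 sits on C2 and N8 sits on C7, so that a three-membered ring of C2, N8 and O6 shares the C2-N8 edge with a four-membered ring that holds the carbonyl group. The bonds to follow are these: C7-N8 forms, C2-O6 forms, C7-O6 breaks.

The forecaster reasoned that the bent bonds of the two small fused rings would cost a great deal of energy. It reasoned further that the nitrogen lone pair could hardly spread into the new carbonyl group. The forecaster argued that the reactant would give up the conjugation of its amino group through C2 into N8. The amino group was thought to offer some support to positive character at C2, but the forecaster judged that this could not offset the cost. The product should therefore lie well above the reactant, and the forecaster concluded that the climb to the saddle point would be very high. From that energy balance the forecaster inferred that the transition state would look like the product. It pictured the new bond from nitrogen to the carbonyl carbon as largely made there, and it expected the old bond from that carbon to the ring oxygen to be well stretched.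

The geometry comes before the energy. The reacting atoms C2, N8, C7 and O6 form a ring of four atoms at the saddle point. The optimised structure has C7-N8 at 1.68 Å at the transition state, on the way to C7-N8 at 1.50 Å at the product end of the path. For this distance, the blind forecast of 1.75 Å for C7-N8 at the transition state came out 0.07 Å too long, which counts as a hit. The bond to be given up starts with C7-O6 at 1.36 Å at the reactant end of the path, and the saddle point shows C7-O6 at 1.60 Å at the transition state. The forecast of 1.92 Å for C7-O6 came out 0.32 Å too long. The third bond is the one from O6 to C2, and C7-O6 at the transition state, 1.60 Å, is shorter than C2-O6, 1.83 Å.

How far has each bond come? On the measures used, the bond orders are of Wiberg's kind, in the IAO basis and the charges are IAO charges, at B3LYP-D3(BJ)/def2-SVP. By this count C7-N8 stands at 63% of its change in bond order at the transition state, and C7-O6 stands at 48% of its change in bond order. For the oxygen's new attachment, C2-O6 stands at 38% of its change in bond order. Over the set, the three forming and breaking bonds have made 50% of their change in bond order on average. As to where the saddle point lies on the path, the blind forecast that the transition state would be late does not hold: the transition state is central.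

The height remains. For the energies, the level is ωB97M-V/def2-TZVP//B3LYP-D3(BJ)/def2-SVP in the gas phase and the energies are given in electronic energy, unless something else is named; a barrier is counted from the minimum at the reactant end of the path. The calculation finds a reaction energy of 46.6 kcal/mol in electronic energy between the minima at the two ends of the path at ωB97M-V/def2-TZVP//B3LYP-D3(BJ)/def2-SVP in the gas phase. Across the functionals, on the geometries optimised at B3LYP-D3(BJ)/def2-SVP, the saddle point's and those of the minima on both sides, the barrier in electronic energy above the minimum at the reactant end of the path in the gas phase comes to 82.0 kcal/mol at B3LYP-D3(BJ)/def2-SVP, 80.6 kcal/mol at M06-2X/def2-TZVP and 78.8 kcal/mol at ωB97M-V/def2-TZVP. Regarding this climb, the blind forecast of 66.0 kcal/mol for the barrier in electronic energy above the minimum at the reactant end of the path at ωB97M-V/def2-TZVP//B3LYP-D3(BJ)/def2-SVP in the gas phase came out 12.8 kcal/mol too low.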